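Start with the drawn structures. In the diene `CO[C:4]([CH:2]=[CH2:8])=[CH2:5]` the methoxy group sits on C4. The methylene end C5 is bonded directly to C4, while the other methylene end, C8, is attached to C2, and C2 carries only hydrogen. In the other reactant, `N#C/[CH:3]=[CH:7]/Cl`, the cyano group sits on C3 and the chlorine on C7, with C3 and C7 joined by the double bond. Each diene end has to meet one carbon of that double bond. Two bonds form and a six-membered ring closes.

The fork lies in who meets whom. The meta paths join C8 to C7 and C5 to C3: `CO[C:4]([CH:2]=[CH2:8])=[CH2:5].N#C/[CH:3]=[CH:7]/Cl>>CO[C:4]1=[CH:2][CH2:8][C@@H:7](Cl)[C@H:3](C#N)[CH2:5]1`. The para paths join C8 to C3 and C5 to C7: `CO[C:4]([CH:2]=[CH2:8])=[CH2:5].N#C/[CH:3]=[CH:7]/Cl>>CO[C:4]1=[CH:2][CH2:8][C@@H:3](C#N)[C@H:7](Cl)[CH2:5]1`. Whichever pairing it is, C2-C4 rises to a double bond, while C8-C2, C4-C5 and C3-C7 each drop to a single bond. Each pairing then comes in an endo and an exo form, with the same bonds changing in both. That makes four paths from one pair of molecules: endo meta, exo para, endo para and exo meta.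

Open questions. How far has each new bond come at each transition state? How high is each barrier? Does the pairing make a difference, and does endo or exo make one within a pairing?

For the bonds, one note on terms: the bond orders are of Wiberg's kind, in the IAO basis and the charges are IAO charges, at B3LYP-D3(BJ)/def2-SVP. Across the set, the transition state is early in all four paths. Now the paths one at a time.

Start with endo meta. The optimised structure has 2.18 Å for C8-C7 and 2.28 Å for C5-C3 at the transition state of the endo meta path, and at the transition state of the endo meta path, C8-C7 and C5-C3 are about equally far along. Before any energy, the convention: barriers are counted from the separated molecules; unless something else is named they are given in electronic energy, in the gas phase, at ωB97M-V/def2-TZVP//B3LYP-D3(BJ)/def2-SVP. In the calculation, this path has a 21.3 kcal/mol barrier in electronic energy above the separated molecules at ωB97M-V/def2-TZVP//B3LYP-D3(BJ)/def2-SVP in the gas phase on the endo meta path.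

Exo para comes next. Its saddle point shows 2.52 Å for C8-C3 and 2.03 Å for C5-C7 at the transition state of the exo para path, and at the transition state of the exo para path, C5-C7 is further along than C8-C3. This path has a 19.7 kcal/mol barrier in electronic energy above the separated molecules at ωB97M-V/def2-TZVP//B3LYP-D3(BJ)/def2-SVP in the gas phase on the exo para path.

Then endo para, with the same pairing. Here the structure has 2.51 Å for C8-C3 and 2.09 Å for C5-C7 at the transition state of the endo para path, and C5-C7 is further along than C8-C3 at the transition state of the endo para path. The computed result for this path is a 20.4 kcal/mol barrier in electronic energy above the separated molecules at ωB97M-V/def2-TZVP//B3LYP-D3(BJ)/def2-SVP in the gas phase on the endo para path.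

Last comes exo meta, whose saddle point shows 2.12 Å for C8-C7 and 2.36 Å for C5-C3 at the transition state of the exo meta path. This path has a 22.4 kcal/mol barrier in electronic energy above the separated molecules at ωB97M-V/def2-TZVP//B3LYP-D3(BJ)/def2-SVP in the gas phase on the exo meta path.

Now the paths side by side, beginning with the two para forms: the barrier in electronic energy above the separated molecules at ωB97M-V/def2-TZVP//B3LYP-D3(BJ)/def2-SVP in the gas phase of the endo para path and that of the exo para path lie 0.7 kcal/mol apart, which counts as about the same. For this pair, the exo para path and the endo para path lie too close to name a winner. Turning to the meta pairing, from the exo para path to the endo meta path the barrier in electronic energy above the separated molecules at ωB97M-V/def2-TZVP//B3LYP-D3(BJ)/def2-SVP in the gas phase goes up by 1.6 kcal/mol, from 19.7 kcal/mol to 21.3 kcal/mol. For the exo form of that pairing, from the exo para path to the exo meta path the barrier in electronic energy above the separated molecules at ωB97M-V/def2-TZVP//B3LYP-D3(BJ)/def2-SVP in the gas phase goes up by 2.7 kcal/mol, from 19.7 kcal/mol to 22.4 kcal/mol. Within the meta pair, the barrier in electronic energy above the separated molecules at ωB97M-V/def2-TZVP//B3LYP-D3(BJ)/def2-SVP in the gas phase on the endo meta path, 21.3 kcal/mol, is lower than that on the exo meta path, 22.4 kcal/mol. Across all four paths the spread comes to a range of 2.7 kcal/mol between the lowest and the highest value of the barrier in electronic energy above the separated molecules at ωB97M-V/def2-TZVP//B3LYP-D3(BJ)/def2-SVP in the gas phase in the series.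

What charges do the two carbons of the former double bond carry at the saddle point? On exo para the calculation has C3 with a charge of -0.25 e at the transition state of the exo para path and C7 with a charge of -0.09 e. On endo meta the same two carbons appear as C3 with a charge of -0.19 e at the transition state of the endo meta path and C7 with a charge of -0.14 e.

And the products, two for the four paths? Here the result runs in rising order of the reaction energy in electronic energy between the separate, relaxed molecules of the two sides at ωB97M-V/def2-TZVP//B3LYP-D3(BJ)/def2-SVP in the gas phase: the endo para path, -49.9 kcal/mol, and the exo para path, -49.9 kcal/mol, and the endo meta path, -49.8 kcal/mol, and the exo meta path, -49.8 kcal/mol, about the same.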